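`C[CH:7]1[CH2:4][C:1](=O)[CH:5]=[CH:9][CH2:3]1`

Two single bonds of the ring have to go: C7-C3 breaks and C4-C1 breaks. Nothing new forms between atoms that were unbonded. The remaining four bonds of the reacting set change their order. C7-C4 rises to a double bond and becomes the alkene of the three-carbon product. C1-C5 rises to a double bond, so that C1, which keeps its oxygen, ends with two cumulated double bonds. C5-C9 drops to a single bond, and C3-C9 rises to a double bond at the end of the chain. The whole step reads `C[CH:7]1[CH2:4][C:1](=O)[CH:5]=[CH:9][CH2:3]1>>C[CH:7]=[CH2:4].O=[C:1]=[CH:5][CH:9]=[CH2:3]`.

The starting molecule `C[CH:7]1[CH2:3][CH:9]=[CH:5][C:1](=O)[CH2:4]1` is a six-membered carbocycle with a carbonyl group at C1, a double bond next to it and a methyl group on C7. It falls apart into `[CH2:4]=[CH:7]C` and `[CH2:3]=[CH:9][CH:5]=[C:1]=O`. At the saddle point the reacting atoms C7, C4, C1, C5, C9 and C3 form a ring of six atoms. The saddle point and the minima on both sides were optimised at B3LYP-D3(BJ)/def2-SVP, and every other level enters as a single point on those structures.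

Several things are open. How high is the climb to this saddle point? How does the number differ when the energy is taken at another level? What does the dispersion term contribute? For the energies a convention is needed: barriers are counted from the minimum at the reactant end of the path; unless something else is named they are given in electronic energy, in the gas phase, at B3LYP-D3(BJ)/def2-SVP.

The shifts are told ahead of the barriers themselves. On the dispersion term, at B3LYP-D3(BJ)/def2-SVP, in electronic energy, the D3(BJ) dispersion term moves the barrier, counted from the minimum at the reactant end of the path, by 0.9 kcal/mol, which counts as about the same. For the second functional and its triple-zeta basis set the calculation finds that, in electronic energy in the gas phase, the change from B3LYP-D3(BJ)/def2-SVP to M06-2X/def2-TZVP//B3LYP-D3(BJ)/def2-SVP raises the barrier, counted from the minimum at the reactant end of the path, by 3.6 kcal/mol. For the third level, in electronic energy in the gas phase, the change from B3LYP-D3(BJ)/def2-SVP to ωB97M-V/def2-TZVP//B3LYP-D3(BJ)/def2-SVP raises the barrier, counted from the minimum at the reactant end of the path, by 6.4 kcal/mol.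

Now the barriers, in the same order of levels: with the saddle point and the minima on both sides kept as optimised at B3LYP-D3(BJ)/def2-SVP, the barrier in electronic energy above the minimum at the reactant end of the path in the gas phase comes to 70.1 kcal/mol at B3LYP-D3(BJ)/def2-SVP, 71.0 kcal/mol at B3LYP/def2-SVP, 73.8 kcal/mol at M06-2X/def2-TZVP and 76.5 kcal/mol at ωB97M-V/def2-TZVP.

What do the two fragments cost relative to the intact ring? The geometry's own level yields a reaction energy in electronic energy between the minima at the two ends of the path at B3LYP-D3(BJ)/def2-SVP in the gas phase that comes to 50.3 kcal/mol. With the dispersion term left out there is a reaction energy in electronic energy between the minima at the two ends of the path at B3LYP/def2-SVP//B3LYP-D3(BJ)/def2-SVP in the gas phase that comes to 48.1 kcal/mol. The next single points give a reaction energy in electronic energy between the minima at the two ends of the path at M06-2X/def2-TZVP//B3LYP-D3(BJ)/def2-SVP in the gas phase that comes to 49.0 kcal/mol. The final single points give a reaction energy in electronic energy between the minima at the two ends of the path at ωB97M-V/def2-TZVP//B3LYP-D3(BJ)/def2-SVP in the gas phase that comes to 50.9 kcal/mol.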